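`CC[c:8]1o[cH:7][cH:2][cH:1]1.O=C[C:6](Br)=[CH2:9]`

Let us draw the ring of atoms in which the bonds change: C8, C1, C2 and C7 from the furan `CC[c:8]1o[cH:7][cH:2][cH:1]1`, and C6 and C9 from the bromo enal `O=C[C:6](Br)=[CH2:9]`. At the saddle point these reacting atoms form a ring of six, and the shape is exo, with the enal s-cis. Two new bonds close that ring. C8-C6 forms between the carbon that bears the ethyl group and the carbon that bears bromine and the aldehyde group. C7-C9 forms between the unsubstituted carbon next to the ring oxygen and the methylene end. Inside the old furan, C8-C1 drops to a single bond, C2-C7 drops to a single bond, and C1-C2 rises to a double bond. C6-C9 drops to a single bond as well. What we end up with is the oxygen-bridged bicycle `CC[C@@:8]12O[C@@H:7]([CH:2]=[CH:1]1)[CH2:9][C@:6]2(Br)C=O`.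

Now we need an energy, and we have to say which one we mean. Here energies are given in electronic energy at B3LYP-D3(BJ)/def2-SVP in the gas phase, unless something else is named, and a barrier is counted from the separated molecules. The saddle point and the minima on both sides were optimised at B3LYP-D3(BJ)/def2-SVP, and every other level is a single point on those structures. How does the barrier of this one step differ when we go from the geometry's own level to each of the others? And what does the dispersion term do?

We start with the dispersion term: at B3LYP-D3(BJ)/def2-SVP, in electronic energy, the D3(BJ) dispersion term lowers the barrier, counted from the separated molecules, by 9.9 kcal/mol. Next we change the level, one after another. For the hybrid with the same correction, set against B3LYP-D3(BJ)/def2-SVP, PBE0-D3(BJ)/def2-SVP//B3LYP-D3(BJ)/def2-SVP lowers the barrier, counted from the separated molecules, by 2.7 kcal/mol, both in electronic energy in the gas phase. Going on to the range-separated one in the same basis set, set against B3LYP-D3(BJ)/def2-SVP, ωB97X-D/def2-SVP//B3LYP-D3(BJ)/def2-SVP raises the barrier, counted from the separated molecules, by 3.8 kcal/mol, both in electronic energy in the gas phase. With the triple-zeta basis set, set against B3LYP-D3(BJ)/def2-SVP, ωB97M-V/def2-TZVP//B3LYP-D3(BJ)/def2-SVP raises the barrier, counted from the separated molecules, by 7.2 kcal/mol, both in electronic energy in the gas phase.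

So how high is the barrier itself at each level? We write the values side by side on the board: keeping the structures of the saddle point and of the minima on both sides as B3LYP-D3(BJ)/def2-SVP gave them, the barrier in electronic energy above the separated molecules in the gas phase is 7.5 kcal/mol at B3LYP-D3(BJ)/def2-SVP, 17.4 kcal/mol at B3LYP/def2-SVP, 4.8 kcal/mol at PBE0-D3(BJ)/def2-SVP, 14.7 kcal/mol at ωB97M-V/def2-TZVP and 11.3 kcal/mol at ωB97X-D/def2-SVP.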